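Look at the reactant `N/[CH:9]=[CH:8]\C[CH:2]=[O:5]` before anything else. An amino group sits on C9, and C9 is joined to C8 by a double bond. On the other side of C8 stands a single methylene group, and behind that methylene comes the aldehyde carbon C2 with its oxygen O5. The product is `N[C@@H:9]1[O:5][C@@H:2]2C[C@@H:8]21`. What has to happen? C2-C8 forms and C9-O5 forms. The double bond C9-C8 drops to a single bond, and C2-O5 drops to a single bond as well. In the product C9, O5, C2 and C8 make a ring of four atoms. C2, C8 and the methylene carbon make a ring of three, and the two rings share the C2-C8 edge.

What would you expect from these drawings alone? A forecaster who saw only the structures reasoned that the amino group on C9 would push electron density onto C8. It reasoned that C8 should therefore attack the aldehyde carbon C2, and that O5 would swing onto C9 only afterwards. The forecaster expected no separate minimum between the two events, since the charge-separated species should find no support in the gas phase and the tether is so short. The forecaster pictured one transition state and then a second stage in which the carbon-oxygen bond would close. The forecaster argued that the skeleton would have to be deformed almost to the product shape, and that a strongly uphill step should pull the transition state toward the product side. For the height it expected a high barrier, because a poor pairing of reacting ends would be forced through a three-membered geometry.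

Now walk along the path. Two conventions come ahead of the numbers. For the energies, barriers are counted from the minimum at the reactant end of the path; unless something else is named they are given in electronic energy, in the gas phase, at B3LYP-D3(BJ)/def2-SVP. For the bonds, by bond order is meant the Wiberg bond order in the IAO basis.

Where do the four reacting atoms stand at the start of the stretch? In the calculation, at 2% of the stretch of the path in which the bonds change the electronic energy at B3LYP-D3(BJ)/def2-SVP in the gas phase is 27.6 kcal/mol above the minimum at the reactant end of the path, with C2-C8 at 2.07 Å (bond order 0.13), C9-O5 at 2.66 Å (0.03). Keep your eye on the same two distances and move on to the top of the profile. There, at 49% of that stretch the energy is 62.9 kcal/mol, with C2-C8 at 1.67 Å (bond order 0.66), C9-O5 at 2.26 Å (0.21). Where on the path is that top? The transition state lies at 49% of the stretch of the path in which the bonds change. On the position, then: the blind forecast that the transition state would be late does not hold: judged by how far the bond changes have come, the transition state is central.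

How do the two new bonds compare at this summit? At the transition state, C9-O5 is less advanced than C2-C8. You can also ask where each bond passes its midpoint: C2-C8 reaches half of its change at 41% of the stretch of the path in which the bonds change, and C9-O5 reaches half of its change at 64% of that stretch. Now the sequence. The blind forecast that C2-C8 would change before C9-O5 along the path has the numbers leaning its way: they put C2-C8 ahead, though not by enough on every measure for a firm call. And the shape of the profile? The forecast that the path would run in two stages does not hold: the path has a single stage.

That leaves the height. The path's own summit corresponds to a barrier of 62.9 kcal/mol in electronic energy above the minimum at the reactant end of the path at B3LYP-D3(BJ)/def2-SVP in the gas phase. A single-point energy on the same geometries yields a barrier of 60.9 kcal/mol in electronic energy above the minimum at the reactant end of the path at ωB97M-V/def2-TZVP//B3LYP-D3(BJ)/def2-SVP in the gas phase. The blind forecast of 43.0 kcal/mol for the barrier in electronic energy above the minimum at the reactant end of the path at B3LYP-D3(BJ)/def2-SVP in the gas phase came out 19.9 kcal/mol too low.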